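Which bonds have to be made and broken, label by label? Read them off the reaction as drawn: `C=C[CH:7]=C.C[NH:1][CH:9]=O>>C=C[C:7](=C)[NH:1]C.O=[CH2:9]`. In this step, as in every member of its class, a carbon-hydrogen bond forms, a carbon-nitrogen bond forms, a carbon-hydrogen bond breaks and a carbon-nitrogen bond breaks; the members are steps that start from two molecules, all from a public data set and recomputed here. In the steps of one class the same bonds change and the same ones share an atom; the members have at most 9 non-hydrogen atoms.

What are the two molecules? On the left you have butadiene, and C7 is one of its two inner carbons: it carries H7, a double bond to a methylene end and a single bond to the vinyl group. Its partner is a formamide with a methyl group on nitrogen: N1 bears that methyl group and one hydrogen, and C9 bears N1, the carbonyl oxygen and a hydrogen of its own. What has to change? You break C7-H7 and N1-C9; H7 goes over to carbon C9, where C9-H7 forms, and N1 goes over to carbon C7, where N1-C7 forms. At the saddle point the reacting atoms C7, H7, C9 and N1 form a ring of four atoms. And what is new on the right? C7 now bears the methylamino nitrogen in the place of H7, and C9, with two hydrogens and its oxygen, is the carbon of formaldehyde.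

Gas phase, electronic energies, barriers from the separated molecules; the geometries come from B3LYP-D3(BJ)/def2-SVP. This step's barrier reads 85.6 kcal/mol at B3LYP-D3(BJ)/def2-SVP and 89.3 kcal/mol at ωB97M-V/def2-TZVP, a move by +3.7 kcal/mol. Of its class 60 steps are computed alike: for them that move has a median of +6.6 kcal/mol, and eight of ten lie between +4.9 kcal/mol and +11.8 kcal/mol: this step lies under the lower end of that span. In eight of ten or more of these steps the class's median, added to the barrier at B3LYP-D3(BJ)/def2-SVP, gave the barrier at ωB97M-V/def2-TZVP to within 5.2 kcal/mol: on a next step of the class computed alike allow for that much. With nothing added this step's barrier at B3LYP-D3(BJ)/def2-SVP lies 3.7 kcal/mol from the one at ωB97M-V/def2-TZVP; the class's median brings it to 92.2 kcal/mol, which is 2.9 kcal/mol off: within the allowance; the allowance is the greater distance from the median to an end of the span, so a step past the end nearer the median may still lie within it. This step is one of the 60 steps counted.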